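`C/[N+:7]([CH2-:9])=[CH:8]\[C:2](C)=O.C[C:1]#[C:4]C=O`

Reading this as someone who makes rings, I start with the drawing and the groups on each reacting atom. In the first partner, N7 carries a methyl group and a positive charge, and it joins two carbons. C9 is a methylene end with the negative charge drawn on it. C8 is double-bonded to N7, carries one hydrogen and holds an acetyl group through its carbonyl carbon C2. In the second partner, a triple bond joins C1 and C4. C1 carries a methyl group and C4 carries a formyl group, so the two alkyne carbons differ at once. The reaction as drawn is `C/[N+:7]([CH2-:9])=[CH:8]\[C:2](C)=O.C[C:1]#[C:4]C=O>>C[N:7]1[CH2:9][C:4](C=O)=[C:1](C)[C@H:8]1[C:2](C)=O`.

As drawn, from left to right, this step is a 1,3-dipolar cycloaddition of an azomethine ylide to an alkyne.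

Two bonds form: C8-C1 and C9-C4. So the carbon with the acetyl group joins the methyl-bearing alkyne carbon, and the methylene end joins the formyl-bearing one. The triple bond C1-C4 is drawn as a double bond in the product, with the methyl and formyl groups still on it, and the double bond N7-C8 drops to a single bond. The product holds a ring of five atoms, one of them a nitrogen, and it has a stereocentre drawn in.

What the drawing leaves open is easy to state: where along the path does the transition state lie, and how high does it stand?

The level is B3LYP-D3(BJ)/def2-SVP in the gas phase and the energies are given in electronic energy, unless something else is named; a barrier is counted from the complex of the two partners. By bond order is meant the Wiberg bond order in the IAO basis, by charge the IAO charge.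

Where does the transition state lie? The transition state lies at 38% of the stretch of the path in which the bonds change. How far have the two forming bonds come at that point? Early or late is judged here by the bond orders: on average the two forming bonds have come 26% of their way at the transition state (early under 40%, late over 60%), which makes it early; the place on the way, in per cent of the stretch, is a second measure. How high does that transition state stand? The climb comes out as a 7.9 kcal/mol barrier above the complex of the two partners, in electronic energy at B3LYP-D3(BJ)/def2-SVP in the gas phase. Next to it stands an 8.0 kcal/mol barrier above the complex of the two partners, in electronic energy at ωB97M-V/def2-TZVP//B3LYP-D3(BJ)/def2-SVP in the gas phase.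

The path runs in one stage. Two pairs of atoms carry the story from here, C8 with C1 and C9 with C4. Once 52% of the stretch of the path in which the bonds change lies behind, the electronic energy at B3LYP-D3(BJ)/def2-SVP in the gas phase has come to 5.4 kcal/mol above the complex of the two partners; C8-C1 measures 2.09 Å (bond order 0.50), C9-C4 measures 2.21 Å (0.38). Then the same pairs once more, C8 with C1 and C9 with C4. Once 98% of that stretch lies behind, the energy has come to -37.3 kcal/mol; C8-C1 measures 1.58 Å (bond order 0.93), C9-C4 measures 1.55 Å (0.94).

The path goes on beyond the point at 98% of that stretch: the energy there is still 20.0 kcal/mol above the minimum at the product end of the path. For the step the calculation gives a -57.3 kcal/mol reaction energy between the minima at the two ends of the path, in electronic energy at B3LYP-D3(BJ)/def2-SVP in the gas phase.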